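The forecaster pictured a three-atom dipole with two carbon ends on seeing `[CH:6]#[N+:2][CH2-:7].COB(OC)[CH:1]=[CH2:9]>>COB(OC)[C@@H:1]1[CH:6]=[N:2][CH2:7][CH2:9]1`. As drawn, from left to right, this step is a 1,3-dipolar cycloaddition of a nitrile ylide to an alkene. Partner A is `[CH:6]#[N+:2][CH2-:7]`, which bears N2, C6 and C7, and partner B is `[CH2:9]=[CH:1]B(OC)OC`, which bears C1 and C9. Partner A has C6, N2 and C7 in a row, with a positive charge drawn on N2 and a negative charge drawn on C7. Partner B has a double bond between C1 and C9, and C1 also bears a boron atom with two methoxy groups. Two bonds form, C6-C1 and C7-C9, while C1-C9 drops to a single bond and N2-C6 drops to a double bond. The product as drawn has a five-membered ring with one nitrogen atom in it and a carbon-nitrogen double bond.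

The forecaster reasoned that C7 would be a strong nucleophile. It reasoned that the empty orbital on boron would draw density out of C9, and that C9 would be the natural site of attack by C7. The forecaster argued that C1 could take on some carbanion-like character next to boron. The forecaster judged C6 to be the weaker nucleophilic end of the dipole, which is probably mistaken, since in a simple nitrile ylide this carbon is usually the more nucleophilic end. C1 was thought to be the harder carbon to reach. The forecaster concluded that C7-C9 would be the shorter of the two forming bonds at the transition state, and that C6-C1 would be clearly longer. The match between the partners should make the step an easy one. The forecaster expected a transition state reached early, with both forming bonds still long. The forecaster concluded with a definite figure for the barrier and for each of the two lengths.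

The calculation now takes these items in turn, beginning with the path. The path runs in one stage. Its saddle point has a single imaginary frequency of 345i cm-1.

The geometry of that saddle point comes next, starting from the bond to the boron-bearing carbon. The optimised structure has C6-C1 measuring 2.53 Å at the transition state. The forecast of 2.50 Å for C6-C1 turned out 0.03 Å too short, which counts as a hit. For scale, the product has C6-C1 measuring 1.52 Å at the product end of the path. The remaining forming bond appears in the computed structure with C7-C9 measuring 2.37 Å at the transition state. The forecast of 2.20 Å for C7-C9 turned out 0.17 Å too short. For this bond, the product has C7-C9 measuring 1.55 Å at the product end of the path.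

Bond orders put the question of progress another way. The charges are IAO charges and the bond orders are of Wiberg's kind, in the IAO basis, at B3LYP-D3(BJ)/def2-SVP. The saddle point carries a bond order of 0.17 for C6-C1 at the transition state and a bond order of 0.28 for C7-C9. Counted as progress along the path, C6-C1 stands at 17% of its change in bond order, and C7-C9 stands at 28% of its change in bond order. For the bonds that were present in the partners, the structure has a bond order of 1.66 for C1-C9 and a bond order of 1.45 for N2-C7. The two forming bonds have made 22% of their change in bond order on average. As for the look of the transition state, the blind forecast that the transition state would be early holds: the transition state is early.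

The motion over the saddle point is the next thing to examine. C6-C1 makes up 28% of the stretching of the two forming bonds in the imaginary mode, and C7-C9 makes up 72% of the stretching of the two forming bonds in the imaginary mode. The frontier orbitals of the partners offer two pairings of filled with empty. The gap from the HOMO of partner B to the LUMO of partner A at B3LYP-D3(BJ)/def2-SVP, 6.8 eV, is larger than the gap from the HOMO of partner A to the LUMO of partner B at B3LYP-D3(BJ)/def2-SVP, 5.1 eV. The charge carried by each partner is a separate measure. Partner A has given up 0.15 e of charge at the transition state, and partner B has taken up 0.15 e of charge at the transition state.

Energy enters the account at this point. Here the level is ωB97M-V/def2-TZVP//B3LYP-D3(BJ)/def2-SVP in the gas phase, energies are told in electronic energy with zero-point energy and a barrier is measured from the complex of the two partners, save where something else is named. Reaching the saddle-point shapes costs each partner something: the electronic distortion energy of partner B at B3LYP-D3(BJ)/def2-SVP in the gas phase, 2.6 kcal/mol, is smaller than that of partner A, 11.1 kcal/mol. Opposite these costs stands an electronic interaction energy of -15.2 kcal/mol between the two distorted partners at the transition state at B3LYP-D3(BJ)/def2-SVP in the gas phase. For the step as a whole, the calculation has a -64.2 kcal/mol reaction energy between the minima at the two ends of the path, in electronic energy with zero-point energy at ωB97M-V/def2-TZVP//B3LYP-D3(BJ)/def2-SVP in the gas phase.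

The remaining question is the height of the barrier. Keeping the structures of the saddle point and of the minima on both sides as B3LYP-D3(BJ)/def2-SVP gave them, the barrier in electronic energy with zero-point energy above the complex of the two partners in the gas phase is 6.4 kcal/mol at B3LYP-D3(BJ)/def2-SVP, 6.5 kcal/mol at B3LYP-D3(BJ)/def2-TZVP, 8.4 kcal/mol at ωB97X-D/def2-SVP, 8.9 kcal/mol at ωB97X-D/def2-TZVP and 7.6 kcal/mol at ωB97M-V/def2-TZVP. The blind forecast of 8.0 kcal/mol for the barrier in electronic energy with zero-point energy above the complex of the two partners at ωB97M-V/def2-TZVP//B3LYP-D3(BJ)/def2-SVP in the gas phase turned out 0.4 kcal/mol too high, which counts as a hit.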